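Which bonds change in `C[C:4]1([C:3](N)=[CH2:5])N[C:7]1(C)[CH3:2]>>C/[C:4](N[C:7](C)=[CH2:2])=[C:3](/N)[CH3:5]`, and how high is the barrier of this step?

The bonds to make and break are these: C5-H2 forms, while C2-H2 and C4-C7 break. In this step a carbon-hydrogen bond forms, a carbon-carbon bond breaks, a carbon-hydrogen bond breaks, two carbon-carbon single bonds become double bonds and a carbon-carbon double bond becomes a single bond; the steps of its class, steps that start from one molecule, taken from two public data sets and computed anew, all share this pattern of bonds between the same elements. Of a structure only the changing bonds, and which of them have an atom in common, decide on membership; 10 non-hydrogen atoms is the largest member's size.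

The reactant is an aziridine, a ring of three atoms: C4, C7 and a nitrogen that carries one hydrogen. C4 bears a methyl group and C3. C3 bears an amino group and is double-bonded to C5, a methylene end. C7 bears a methyl group and a second methyl group, C2, and H2 is one of the hydrogens of C2. At the saddle point the reacting atoms C2, H2, C5, C3, C4 and C7 form a ring of six atoms. The product is an open-chain amine whose nitrogen links C4 and C7. C7-C2 rises to a double bond, with C2 now a methylene end and C7 bearing a methyl group beside it. C4-C3 rises to a double bond between C4, which bears a methyl group, and C3, which bears the amino group. C5-C3 drops to a single bond, and C5 is now a methyl group carrying the former H2.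

Counted from the minimum at the reactant end of the path: electronic energies, gas phase, geometries from B3LYP-D3(BJ)/def2-SVP throughout. 59.6 kcal/mol at M06-2X/def2-TZVP, 59.9 kcal/mol at ωB97M-V/def2-TZVP: this step's barrier moves by +0.3 kcal/mol between the two. The 50 steps of its class computed alike show +1.3 kcal/mol in the median for that change, eight of ten between -0.1 kcal/mol and +2.0 kcal/mol: this step lies inside that span. Here the allowance outweighs the class's median move, +1.3 kcal/mol; the barrier at ωB97M-V/def2-TZVP of a next step computed alike is estimated by its barrier at M06-2X/def2-TZVP with the class's median added, give or take 1.4 kcal/mol: the sum lay that near in eight of ten or more of the steps counted. With nothing added this step's barriers at M06-2X/def2-TZVP and at ωB97M-V/def2-TZVP lie 0.3 kcal/mol apart; adding the median gives 60.9 kcal/mol and leaves 1.0 kcal/mol: within the allowance; here the barrier at M06-2X/def2-TZVP taken as it is lies nearer than the sum. This step is itself among the 50 steps counted.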